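Let us start at the board with the bonds that change: `C[C:1](C)(C)[CH:9](ON)[OH:5]>>C[CH:1](C)C.NO[CH:9]=[O:5]`. As drawn, we have a tert-butyl group on a carbon that also carries a hydroxyl group, a hydrogen and an aminooxy group, and it comes apart into isobutane and a formate ester of hydroxylamine. C1-H5 forms, H5-O5 breaks, C1-C9 breaks. The reacting atoms close a ring of four atoms at the transition state. For the isobutane and the formate ester, the product end of the path is one complex in which the product molecules lie side by side.

The IAO charges on the named atoms, at B3LYP-D3(BJ)/def2-SVP, in e, each at the reactant end of the path, at the transition state and at the product end: H5 0.33, 0.36, 0.12; O5 -0.54, -0.63, -0.43; C9 0.29, 0.35, 0.39; C1 0.03, -0.09, -0.07. C1 is the quaternary carbon of the tert-butyl group, with three methyl groups on it and C9 as its fourth neighbour, and on the way to the transition state C1 has become more negative by 0.12 e: the largest such shift among the named atoms. Signs left aside, there is more charge on the named atoms at the transition state than at the reactant end of the path or at the product end.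

The Wiberg bond orders (IAO basis, at B3LYP-D3(BJ)/def2-SVP) of the bonds that change, again at the reactant end of the path, the transition state and the product end: C1-H5 0.00, 0.24, 0.93; H5-O5 0.79, 0.29, 0.01; C1-C9 0.94, 0.41, 0.00; C9-O5 1.02, 1.14, 1.80. H5 is the hydroxyl hydrogen, bonded to the oxygen O5 in the drawing and to the tert-butyl carbon in isobutane; the calculation finds that of the bonds that form or break, H5-O5, which breaks, has come furthest at the transition state, 63% of its change in bond order, and C1-H5, which forms, least, 26%. In the mode that belongs to the single imaginary frequency of 2060i cm-1 at the transition state, C1-H5 has the largest share of the stretching of the three forming and breaking bonds: 58%. At the quaternary carbon two of the changing bonds end, the one to the hydroxyl hydrogen and the one to the carbon that bears the aminooxy group. Reactant end of the path, transition state, product end: in that order, the sum of the Wiberg orders of the changing bonds that end at one atom: C1 (C1-H5 and C1-C9): 0.94, 0.65, 0.93, the transition state's the lowest of the three.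

For this hand-over of the hydroxyl hydrogen across the four-atom ring, with the tert-butyl group leaving as isobutane, we get from the computation an 81.0 kcal/mol barrier in electronic energy above the minimum at the reactant end of the path at ωB97M-V/def2-TZVP//B3LYP-D3(BJ)/def2-SVP in the gas phase.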